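What both paths share is the starting pair, `c1ccc([C:4]#[N+:7][CH2-:1])cc1` and `c1coc([C:9]#[CH:8])n1`. The one molecule is a chain of C4, N7 and C1, with a phenyl group on C4 and a methylene end at C1. The other has a triple bond between C8 and C9, a hydrogen on C8, and a ring with oxygen and nitrogen on C9. Both paths join the two ends of the chain to the two carbons of the triple bond, and on each path two bonds form. Each drawn product holds a ring of five atoms.

The fork lies in which end meets which carbon. One path is drawn as `c1ccc([C:4]#[N+:7][CH2-:1])cc1.c1coc([C:9]#[CH:8])n1>>c1ccc([C:4]2=[N:7][CH2:1][C:9](c3ncco3)=[CH:8]2)cc1`: C4-C8 forms, and C1-C9 forms. Its name is the substituted carbon at unsubstituted carbon path, as C4 carries the phenyl group and C8 carries a hydrogen. The rival is drawn as `c1ccc([C:4]#[N+:7][CH2-:1])cc1.c1coc([C:9]#[CH:8])n1>>c1ccc([C:4]2=[N:7][CH2:1][CH:8]=[C:9]2c2ncco2)cc1`: C4-C9 forms, and C1-C8 forms. Its name is the substituted carbon at substituted carbon path. The ring on C9 thus ends up next to C1 in the one product and next to C4 in the other.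

Three things have to be known: how each transition state is built, how high each barrier is, and whether the two barriers can be told apart. To judge the bonds, a convention is needed: the bond orders are of Wiberg's kind, in the IAO basis and the charges are IAO charges, at B3LYP-D3(BJ)/def2-SVP.

How far have the forming bonds come on the substituted carbon at unsubstituted carbon path? In the calculation, on average the two forming bonds stand at 16% of their change in bond order at the transition state of the substituted carbon at unsubstituted carbon path. Has one of the two new bonds come further than the other? C4-C8 and C1-C9 are about equally far along at the transition state of the substituted carbon at unsubstituted carbon path. The rival path faces the same test, and there on average the two forming bonds stand at 18% of their change in bond order at the transition state of the substituted carbon at substituted carbon path.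

Now the heights, and these need a stated footing. What follows is electronic energy at ωB97M-V/def2-TZVP on geometries from B3LYP-D3(BJ)/def2-SVP in the gas phase wherever nothing else is named, with each barrier counted from the separated molecules. With that settled, the barrier in electronic energy above the separated molecules at ωB97M-V/def2-TZVP//B3LYP-D3(BJ)/def2-SVP in the gas phase on the substituted carbon at unsubstituted carbon path, 3.3 kcal/mol, and that on the substituted carbon at substituted carbon path, 3.7 kcal/mol, are about the same. How wide is the gap between them? The barrier in electronic energy above the separated molecules at ωB97M-V/def2-TZVP//B3LYP-D3(BJ)/def2-SVP in the gas phase of the substituted carbon at substituted carbon path and that of the substituted carbon at unsubstituted carbon path lie 0.4 kcal/mol apart, which counts as about the same. Can a winner be named from such a gap? The substituted carbon at unsubstituted carbon path and the substituted carbon at substituted carbon path lie too close to name a winner.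

What, then, can be said of the transition states side by side? Where do they stand along their paths? In the optimised structures, the transition state is early in both paths. Do the two new bonds keep pace equally on both paths? Here the synchronicity at the transition state of the substituted carbon at substituted carbon path, 0.80, is smaller than that at the transition state of the substituted carbon at unsubstituted carbon path, 0.95. And how does the charge sit on the two ends of the chain? At the phenyl-bearing end, the charge on C4 at the transition state of the substituted carbon at unsubstituted carbon path, -0.01 e, is more negative than that at the transition state of the substituted carbon at substituted carbon path, 0.05 e. At the methylene end, the charge on C1 at the transition state of the substituted carbon at substituted carbon path, -0.25 e, is more negative than that at the transition state of the substituted carbon at unsubstituted carbon path, -0.22 e.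

The two products still have to be compared, `C1=C(c2ncco2)CN=C1c1ccccc1` and `C1=C(c2ncco2)C(c2ccccc2)=NC1`. For this pair, the reaction energy in electronic energy between the separate, relaxed molecules of the two sides at ωB97M-V/def2-TZVP//B3LYP-D3(BJ)/def2-SVP in the gas phase on the substituted carbon at substituted carbon path, -97.0 kcal/mol, is higher than that on the substituted carbon at unsubstituted carbon path, -102.7 kcal/mol.

One doubt remains: what do the barriers look like at the level of the geometries themselves? The barrier in electronic energy above the separated molecules at B3LYP-D3(BJ)/def2-SVP in the gas phase on the substituted carbon at unsubstituted carbon path, 0.5 kcal/mol, and that on the substituted carbon at substituted carbon path, 0.8 kcal/mol, are about the same.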